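The step as drawn is `C[C:10]1=[C:6](F)[C:1](=[O:4])[C:9](=[O:5])[O:8]1>>C[C:10]([C:6](F)=[C:1]=[O:4])=[O:8].[C-:9]#[O+:5]`.

As drawn, from left to right, this step is a loss of carbon monoxide from a furan-2,3-dione to an alpha-oxoketene.

What sits on and next to the reacting atoms? The reactant `C[C:10]1=[C:6](F)[C:1](=[O:4])[C:9](=[O:5])[O:8]1` is a five-membered ring holding one oxygen atom. Its two neighbouring carbonyl carbons are C1, double-bonded to O4, and C9, double-bonded to O5. The ring oxygen O8 joins C9 to C10. C10 carries a methyl group, C6 carries a fluorine, and a double bond links these two carbons.

What stands on the product side? There are two molecules. One is the open-chain `C[C:10](=[O:8])[C:6](F)=[C:1]=[O:4]`, with a ketone carbon at C10 and a ketene carbon at C1. The other is carbon monoxide, `[C-:9]#[O+:5]`, made up of C9 and O5, drawn with a triple bond and with formal charges of minus on carbon and plus on oxygen.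

Which bonds are gone, and which are new? O8-C9 breaks, and C9-C1 breaks. No new connection between atoms appears. O8-C10 rises to a double bond. C1-C6 rises to a double bond. C6-C10 drops to a single bond.

The level is B3LYP-D3(BJ)/def2-SVP in the gas phase, for geometries and harmonic frequencies too; throughout this class one molecule becomes two; each reaction energy is the difference between the separate, relaxed molecules of the two sides: what the product side has, less what the reactant side has; 298.15 K, every species an ideal gas at 1 atm.

The electronic reaction energy of this step, 28.6 kcal/mol, becomes 12.6 kcal/mol in free energy: the correction amounts to -16.0 kcal/mol.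

One molecule ends as two, so vibration has turned into free motion: the entropy term alone comes to -13.2 kcal/mol; the rest of the correction, -2.8 kcal/mol, is zero-point energy and thermal enthalpy.

Class aside, over 8,144 computed steps in which one molecule becomes two, none larger than 24 non-hydrogen atoms, the median correction is -15.1 kcal/mol, four in five from -17.1 kcal/mol to -13.3 kcal/mol; without a class to go by, the estimate is the electronic reaction energy less 15.1 kcal/mol, give or take 2.0 kcal/mol. The margin is too narrow for some kinds of splitting, though, which take off about 18 kcal/mol.

In this one class 350 steps are counted: median correction -15.7 kcal/mol, four fifths of them between -16.2 kcal/mol and -14.9 kcal/mol; the step told here stands inside that range.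

The class's rule gives a further step's reaction energy in free energy as its electronic reaction energy less 15.7 kcal/mol, give or take 0.8 kcal/mol, as far as that range reaches from the median; both margins are on the correction between the two kinds of energy, neither on the level's own error.

For this step the coarser estimate is 13.5 kcal/mol, the computed value 12.6 kcal/mol: 0.9 kcal/mol away, inside the coarser rule's margin of 2.0 kcal/mol.

Worked with the class's median, 28.6 kcal/mol less 15.7 kcal/mol comes to 12.9 kcal/mol, 0.3 kcal/mol from the computed 12.6 kcal/mol, inside the class's margin of 0.8 kcal/mol; of the two the class's rule lands nearer. B3LYP-D3(BJ)/def2-SVP puts this step's electronic reaction energy too high: on the same geometries ωB97M-V/def2-TZVP gives +21.6 kcal/mol.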